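As drawn, `Br[C:8]#[N+:9][O-:3]` is a chain of three reacting atoms. C8 bears the bromine and is triply bonded to N9. N9 carries the formal positive charge, and O3 at the other end carries the formal negative charge. Its partner, `CC(=O)OC[CH:5]=[C:2](C)C`, offers one carbon-carbon double bond with two unlike ends. C2 holds two methyl groups and has no hydrogen. C5 has one hydrogen and is joined to the methylene group that carries the acetate ester. In the product, `CC(=O)OC[C@@H:5]1[C:8](Br)=[N:9][O:3][C:2]1(C)C`, these atoms make up a ring of five members.

The drawn structures fix the bookkeeping. C8-C5 forms and O3-C2 forms. C8-N9 drops to a double bond, and C5-C2 drops to a single bond. The bromine stays on C8, the two methyl groups stay on C2, and C5 becomes a stereocentre next to the carbon that bears the bromine. The reacting atoms form a ring of five atoms at the transition state.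

Several things remain open once the drawing has been read. Does the path from the two partners to the ring pass through an intermediate? Where along the bond changes does the transition state lie? How high is the barrier? How long are the two new bonds at chosen places on the way?

Some conventions are needed for what comes next: the bond orders are of Wiberg's kind, in the IAO basis, and the level is B3LYP-D3(BJ)/def2-SVP in the gas phase and the energies are given in electronic energy, unless something else is named; a barrier is counted from the complex of the two partners. On the matter of an intermediate, the path runs in one stage.

The place to look near the reactant end is the pair of contacts across which the ring is to close, from C8 to C5 and from O3 to C2. In the calculation, 3% into the stretch of the path in which the bonds change, the electronic energy at B3LYP-D3(BJ)/def2-SVP in the gas phase stands at 9.6 kcal/mol above the complex of the two partners; C8-C5 is 2.59 Å long (bond order 0.06), O3-C2 is 2.64 Å long (0.05).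

Next comes the top of the profile, and there the transition state comes at 25% of the stretch of the path in which the bonds change. In terms of bonding, judged by how far the bond changes have come, the transition state is early. The computed profile has a barrier in electronic energy above the complex of the two partners at B3LYP-D3(BJ)/def2-SVP in the gas phase that comes to 13.0 kcal/mol. A single-point energy on the same geometries yields a barrier in electronic energy above the complex of the two partners at ωB97M-V/def2-TZVP//B3LYP-D3(BJ)/def2-SVP in the gas phase that comes to 16.4 kcal/mol.

Beyond the top, the same two contacts are again the thing to inspect, now with their bond orders beside their lengths. Here, 48% into the stretch of the path in which the bonds change, the electronic energy at B3LYP-D3(BJ)/def2-SVP in the gas phase stands at 6.5 kcal/mol above the complex of the two partners; C8-C5 is 2.01 Å long (bond order 0.58), O3-C2 is 2.22 Å long (0.38).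

How does each new bond stand against its own course of change? For the carbon-carbon bond, C8-C5 is half changed at 43% of the stretch of the path in which the bonds change. For the carbon-oxygen bond, O3-C2 is half changed at 55% of that stretch.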